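`C[N-:9][N+:3]#[C:8]C(F)(F)F.c1ccc(C[C:4]#[CH:7])nc1`

We start at the reacting atoms and read off what sits on them. In the first molecule, N9 carries a methyl group and a formal negative charge. Next to it stands N3 with a formal positive charge, and N3 is triply bonded to C8, which carries the trifluoromethyl group. In the second molecule, C4 and C7 are the two carbons of a terminal alkyne: C7 carries a hydrogen, and C4 carries a methylene group that leads to the pyridine ring, at the ring carbon next to the ring nitrogen. Let us write the step out on the board: `C[N-:9][N+:3]#[C:8]C(F)(F)F.c1ccc(C[C:4]#[CH:7])nc1>>C[n:9]1[n:3][c:8](C(F)(F)F)[cH:7][c:4]1Cc1ccccn1`. As drawn, from left to right, this step is a 1,3-dipolar cycloaddition of a nitrile imine to an alkyne.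

We can read the new connections straight from the drawing. Two bonds form, C8-C7 and N9-C4, and the atoms N9, N3, C8, C7 and C4 make up a five-membered ring in the product. In that ring the methyl group stays on N9, the trifluoromethyl group stays on C8, the methylene link stays on C4, and C7 keeps its hydrogen. On the left, C8-N3 and C7-C4 are drawn as triple bonds.

We need two conventions on the board before any numbers go up. Energies are given in electronic energy at B3LYP-D3(BJ)/def2-SVP in the gas phase, unless something else is named, and a barrier is counted from the complex of the two partners. The bond orders are of Wiberg's kind, in the IAO basis.

How high is the climb from the complex to the saddle point? The calculation gives an 11.1 kcal/mol barrier in electronic energy above the complex of the two partners at B3LYP-D3(BJ)/def2-SVP in the gas phase, and beside it stands a 12.9 kcal/mol barrier in electronic energy above the complex of the two partners at ωB97M-V/def2-TZVP//B3LYP-D3(BJ)/def2-SVP in the gas phase.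

Where on the path does the transition state lie? The transition state comes at 18% of the stretch of the path in which the bonds change.

How far have the two forming bonds come at that point? The two forming bonds have made 14% of their change in bond order at the transition state, on average: by that measure (under 40% early, over 60% late) it is early; where it lies on the way, in per cent of the stretch, is another measure. The path has a single stage.

Do the two new bonds change together or one after the other? Along the path C8-C7 changes before N9-C4. C8-C7 is half changed at 42% of the stretch of the path in which the bonds change, and N9-C4 is half changed at 59% of that stretch.

Let us keep our eyes on C8 and C7, the carbon with the trifluoromethyl group and the carbon with the hydrogen, and on N9 and C4 beside them. 51% into the stretch of the path in which the bonds change, the electronic energy at B3LYP-D3(BJ)/def2-SVP in the gas phase stands at 11.5 kcal/mol below the complex of the two partners; C8-C7 is 1.77 Å long (bond order 0.83), N9-C4 is 2.20 Å long (0.53).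

Now we look at C4, the carbon with the methylene link, and at N9, the nitrogen with the methyl group. 97% into that stretch the energy stands at -89.1 kcal/mol; C8-C7 is 1.45 Å long (bond order 1.26), N9-C4 is 1.49 Å long (1.15).

The point at 97% of that stretch is not the path's end: its energy stands 20.3 kcal/mol above the minimum at the product end of the path. The calculation finds a reaction energy in electronic energy between the minima at the two ends of the path at B3LYP-D3(BJ)/def2-SVP in the gas phase that comes to -109.4 kcal/mol.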